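What is the barrier of the step `O=[C:5]=[CH2:9].C[Si](C)(C)[C:7](C)=[C:6]=O>>C[Si](C)(C)[C@:7]1(C)[C:5](=O)[CH2:9][C:6]1=O`, and how does the number change with the kind of energy and the level of theory?

C5 carries an oxygen and the methylene end C9. C6 carries an oxygen as well, and its neighbour C7 bears a methyl group and a trimethylsilyl group. As drawn, from left to right, this step is a [2+2] cycloaddition of two ketenes to a cyclobutane-1,3-dione. Two bonds form, C9-C6 and C5-C7. C9-C5 drops to a single bond, and C7-C6 drops to a single bond. The product holds a ring of four carbon atoms with two ketone groups, and the methyl and trimethylsilyl groups share one ring carbon.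

The questions are these. How high does the saddle point stand above the two molecules? How far does that height move from one kind of energy to the next? How far does it move from one level of theory to another, on the same geometries? And where does the step end?

The level is ωB97M-V/def2-TZVP//B3LYP-D3(BJ)/def2-SVP in the gas phase and the energies are given in electronic energy, unless something else is named; a barrier is counted from the separated molecules. The calculation gives a barrier in electronic energy above the separated molecules at ωB97M-V/def2-TZVP//B3LYP-D3(BJ)/def2-SVP in the gas phase that comes to 29.9 kcal/mol.

Zero-point energy is the vibrational energy that a molecule keeps even in its lowest vibrational state. With this term the step has a barrier in electronic energy with zero-point energy above the separated molecules at ωB97M-V/def2-TZVP//B3LYP-D3(BJ)/def2-SVP in the gas phase that comes to 31.6 kcal/mol. Enthalpy is the next kind of energy. Here the step has a barrier in enthalpy above the separated molecules at ωB97M-V/def2-TZVP//B3LYP-D3(BJ)/def2-SVP in the gas phase that comes to 30.5 kcal/mol. Going from electronic energy to enthalpy at B3LYP-D3(BJ)/def2-SVP in the gas phase moves the barrier, counted from the separated molecules, by 0.6 kcal/mol, which counts as about the same.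

Free energy comes next, with harmonic vibrations. The step now has a barrier in free energy (harmonic, 1 atm) above the separated molecules at ωB97M-V/def2-TZVP//B3LYP-D3(BJ)/def2-SVP in the gas phase that comes to 43.9 kcal/mol. Treating the low modes after Grimme is the next change. That treatment brings a barrier in free energy (low modes after Grimme, 1 atm) above the separated molecules at ωB97M-V/def2-TZVP//B3LYP-D3(BJ)/def2-SVP in the gas phase that comes to 44.2 kcal/mol. The standard state is the last change of this kind. For the harmonic vibrations the calculation arrives at a barrier in free energy (harmonic, 1 M) above the separated molecules at ωB97M-V/def2-TZVP//B3LYP-D3(BJ)/def2-SVP in the gas phase that comes to 42.0 kcal/mol. For the Grimme treatment it arrives at a barrier in free energy (low modes after Grimme, 1 M) above the separated molecules at ωB97M-V/def2-TZVP//B3LYP-D3(BJ)/def2-SVP in the gas phase that comes to 42.3 kcal/mol.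

Now the kind of energy goes back to the bare electronic one, the geometries stay, and only the method changes. Keeping the structures of the saddle point and of the minima on both sides as B3LYP-D3(BJ)/def2-SVP gave them, the barrier in electronic energy above the separated molecules in the gas phase is 24.7 kcal/mol at B3LYP-D3(BJ)/def2-SVP, 28.6 kcal/mol at B3LYP-D3(BJ)/def2-TZVP, 21.8 kcal/mol at PBE0-D3(BJ)/def2-SVP, 30.6 kcal/mol at ωB97X-D/def2-TZVP and 29.9 kcal/mol at ωB97M-V/def2-TZVP. Each shift below is counted against the method of the geometries. For the first comparison, in electronic energy in the gas phase, the change from B3LYP-D3(BJ)/def2-SVP to B3LYP-D3(BJ)/def2-TZVP//B3LYP-D3(BJ)/def2-SVP raises the barrier, counted from the separated molecules, by 3.8 kcal/mol. For the second, in electronic energy in the gas phase, the change from B3LYP-D3(BJ)/def2-SVP to PBE0-D3(BJ)/def2-SVP//B3LYP-D3(BJ)/def2-SVP lowers the barrier, counted from the separated molecules, by 3.0 kcal/mol. For the third, in electronic energy in the gas phase, the change from B3LYP-D3(BJ)/def2-SVP to ωB97X-D/def2-TZVP//B3LYP-D3(BJ)/def2-SVP raises the barrier, counted from the separated molecules, by 5.9 kcal/mol.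

What remains is where the step leads. The path closes with a -21.7 kcal/mol reaction energy in electronic energy between the minima at the two ends of the path at ωB97M-V/def2-TZVP//B3LYP-D3(BJ)/def2-SVP in the gas phase. Beside it stands a -20.6 kcal/mol reaction energy in electronic energy between the minima at the two ends of the path at B3LYP-D3(BJ)/def2-SVP in the gas phase.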